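Put this step on the board and read it with me: `[CH:9]#[N+:3][NH-:6].CC(C)[C:4]1=[CH:2]CCC1>>CC(C)[C@@:4]12CCC[C@@H:2]1[CH:9]=[N:3][NH:6]2`. What would you think on first seeing it? The forecaster thought that C9 and N6 would reach across the double bond between C2 and C4 and close a five-membered ring. As drawn, from left to right, this step is a 1,3-dipolar cycloaddition of a nitrile imine to an alkene. Partner A is `[CH:9]#[N+:3][NH-:6]`, which bears N3, N6 and C9, and partner B is `CC(C)[C:4]1=[CH:2]CCC1`, which bears C2 and C4.

You can read the rest off the drawing. C9 carries one hydrogen, N3 carries the positive charge, and N6 carries one hydrogen and the negative charge. In the other molecule, C2 carries one hydrogen and C4 carries the isopropyl group, and both sit in a five-membered carbon ring. Two bonds form, C9-C2 and N6-C4. Read the product the same way: C9, N3, N6, C4 and C2 make up the new five-membered ring, which shares C2 and C4 with the carbon ring.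

Now, what should the barrier look like from the structures alone? The forecaster reasoned that making a bond at a fully substituted carbon and building a fused skeleton would cost energy. It judged the dipole reactive, so the step should stay accessible. And what about the two new contacts at the saddle point? The forecaster reasoned that the groups on C4 would hold back the bond to that carbon. It expected C9-C2 to be the tighter contact and N6-C4 to be the long one. Where on the path should the saddle point lie? The forecaster reasoned that trading two pi bonds for two sigma bonds would make the step strongly exergonic, so the saddle point should lie early.

Now turn to the calculation, and take the geometry before any energy. The saddle point of this path carries a single imaginary frequency of 368i cm-1. The path has a single stage. Look at the carbon-carbon contact: the optimised structure has C9-C2 at 2.26 Å at the transition state, against C9-C2 at 1.51 Å at the product end of the path. The blind forecast of 2.20 Å for C9-C2 at the transition state was 0.06 Å too short, which counts as a hit. Now the nitrogen-carbon contact, where the calculation places N6-C4 at 2.54 Å, against N6-C4 at 1.49 Å at the product end of the path. The blind forecast of 2.55 Å for N6-C4 at the transition state was 0.01 Å too long, which counts as a hit. What moves in the imaginary mode? C9-C2 makes up 73% of the stretching of the two forming bonds in the imaginary mode, and N6-C4 makes up 27% of the stretching of the two forming bonds in the imaginary mode.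

How far have the bonds come at that point? Bond orders are Wiberg bond orders in the IAO basis and charges are IAO charges, at B3LYP-D3(BJ)/def2-SVP. You find a C9-C2 bond order of 0.27 at the transition state and an N6-C4 bond order of 0.17. Within the partners themselves, the structure has a C9-N3 bond order of 2.09, a C2-C4 bond order of 1.60 and an N3-N6 bond order of 1.47. C9-C2 has made 27% of its change in bond order, and N6-C4 has made 18% of its change in bond order. On average the two forming bonds stand at 23% of their change in bond order. The blind forecast that the transition state would be early holds: the saddle point is early. What of the charge between the two molecules? Partner B has given up 0.05 e of charge at the transition state, and partner A has taken up 0.05 e of charge at the transition state.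

Now for the energy, and one convention you need: energies are given in free energy (low modes after Grimme, 1 M) at B3LYP-D3(BJ)/def2-TZVP//B3LYP-D3(BJ)/def2-SVP in the gas phase and a barrier is counted from the separated molecules, unless something else is named. What does it cost to reshape the two molecules? The electronic distortion energy of partner B at B3LYP-D3(BJ)/def2-SVP in the gas phase, 4.8 kcal/mol, is smaller than that of partner A, 12.3 kcal/mol. Set against those distortions comes an electronic interaction energy of -13.0 kcal/mol between the two distorted partners at the transition state at B3LYP-D3(BJ)/def2-SVP in the gas phase. On this electronic footing the step shows a barrier of 4.0 kcal/mol in electronic energy above the separated molecules at B3LYP-D3(BJ)/def2-SVP in the gas phase. Stay with that electronic energy for a moment and change the surroundings. Two examples will do. At B3LYP-D3(BJ)/def2-SVP, in electronic energy, the SMD (solvation model based on density) continuum model of acetonitrile in place of the gas phase raises the barrier, counted from the separated molecules, by 2.1 kcal/mol. At B3LYP-D3(BJ)/def2-SVP, in electronic energy, the SMD (solvation model based on density) continuum model of toluene in place of the gas phase raises the barrier, counted from the separated molecules, by 1.1 kcal/mol.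

Where does the whole step end? The calculation arrives at a -40.2 kcal/mol reaction energy in free energy (low modes after Grimme, 1 M) between the separate, relaxed molecules of the two sides at B3LYP-D3(BJ)/def2-TZVP//B3LYP-D3(BJ)/def2-SVP in the gas phase. And how high is the climb in free energy? With the saddle point and the minima on both sides kept as optimised at B3LYP-D3(BJ)/def2-SVP, the barrier in free energy (low modes after Grimme, 1 M) above the separated molecules in the gas phase comes to 15.5 kcal/mol at B3LYP-D3(BJ)/def2-SVP, 22.8 kcal/mol at B3LYP/6-31G(d), 17.1 kcal/mol at M06-2X/6-31G(d), 19.4 kcal/mol at ωB97M-V/def2-TZVP and 18.3 kcal/mol at B3LYP-D3(BJ)/def2-TZVP. The blind forecast of 22.0 kcal/mol for the barrier in free energy (low modes after Grimme, 1 M) above the separated molecules at B3LYP-D3(BJ)/def2-TZVP//B3LYP-D3(BJ)/def2-SVP in the gas phase was 3.7 kcal/mol too high. For steps of this kind the more reliable ωB97M-V/def2-TZVP puts the reaction energy about 12 kcal/mol lower than B3LYP-D3(BJ)/def2-TZVP does, which would make it about -52 kcal/mol in free energy for this step.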